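`C/[N:6]=[CH:7]/[CH:2]=[C:1](/C(F)F)[O:4][SiH:5](C)C`

Start at the silicon: Si5 carries one hydrogen and two methyl groups and is bonded to O4, C1 next to O4 carries a difluoromethyl group, and N6 at the other end of the chain carries a methyl group. That is the left-hand side, `C/[N:6]=[CH:7]/[CH:2]=[C:1](/C(F)F)[O:4][SiH:5](C)C`, and the right-hand side is `C[N:6](/[CH:7]=[CH:2]\[C:1](C(F)F)=[O:4])[SiH:5](C)C`. As drawn, from left to right, this step is a 1,5-shift of a silyl group from oxygen to nitrogen.

The molecule on the left has an imine at one end and a silyl enol ether at the other. N6 is double-bonded to C7, C2 is double-bonded to C1, and a single bond joins C7 to C2, each of these two carbons bearing one hydrogen. The molecule on the right is a ketone at C1, with an amine nitrogen on a carbon-carbon double bond at the other end of the chain. N6 has three single bonds there, to its methyl group, to C7 and to Si5.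

The new bond is N6-Si5, and O4-Si5 is gone: the silicon passes from O4 to N6. In the chain between them, C1-O4 rises to a double bond, C2-C1 drops to a single bond, C7-C2 rises to a double bond, and N6-C7 drops to a single bond. Neither side carries a formal charge.

The energies are electronic, in the gas phase; a reaction energy is the difference between the reactant and the product, each at its lowest located minimum; the two levels differ in how the energy is computed, not in the structures: the geometries are those of B3LYP-D3(BJ)/def2-SVP. This step's reaction energy is 2.9 kcal/mol at M06-2X/def2-TZVP and 1.1 kcal/mol at ωB97M-V/def2-TZVP; that is a shift of -1.8 kcal/mol. Over 66 counted steps of this class, the shift has a median of -1.4 kcal/mol, eight of ten from -2.1 kcal/mol to -0.7 kcal/mol; this step is among those counted and lies inside that span. On a further step of the class, the estimate of the reaction energy at ωB97M-V/def2-TZVP is the value at M06-2X/def2-TZVP less 1.4 kcal/mol, usually to within 0.7 kcal/mol, that span's farthest reach from its median; that margin is on the change of level alone. On this step: 2.9 kcal/mol less 1.4 kcal/mol gives 1.5 kcal/mol, where ωB97M-V/def2-TZVP gives 1.1 kcal/mol, 0.4 kcal/mol away, inside the margin.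

How often such an estimate holds was counted on some computed cases of the class; for further cases it may hold less often.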